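The bonds to be made and broken can be read from the reaction as drawn, `CC(C)[C:6]#[CH:4].C[S:5][OH:1]>>CC(C)/[CH:6]=[CH:4]/[S@@:5](C)=[O:1]`: C4-S5 and C6-H1 form, and O1-H1 breaks. C4 is the terminal carbon of the alkyne, and C6 is the inner carbon, which carries the isopropyl group. S5 carries a methyl group and O1, and O1 carries H1. In the product the former H1 sits on C6, S5 sits on C4, and O1 remains on the sulfur, its link to sulfur now drawn double. C6-C4 is drawn triple in the alkyne and double in the product.

As drawn, from left to right, this step is a syn addition of a sulfenic acid to an alkyne over five centres, giving the vinyl sulfoxide.

How high is the saddle point between these two ends? From which starting point is that height counted? How far does the number move when the level of theory changes on the same geometries, and how far when a solvent model enters?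

Energies are given in electronic energy at ωB97M-V/def2-TZVP//B3LYP-D3(BJ)/def2-SVP in the gas phase and a barrier is counted from the separated molecules, unless something else is named. For this saddle point the calculation gives a barrier of 15.9 kcal/mol at ωB97M-V/def2-TZVP//B3LYP-D3(BJ)/def2-SVP in the gas phase, in electronic energy, above the separated molecules.

The two molecules also form a complex, the minimum at the reactant end of the path, and that minimum is a starting point of its own. The same saddle point also carries a barrier of 22.7 kcal/mol at ωB97M-V/def2-TZVP//B3LYP-D3(BJ)/def2-SVP in the gas phase, in electronic energy, above the complex of the two partners. How far apart do the two zeros lie on the level of the geometry? Counted from the complex of the two partners the barrier in electronic energy at B3LYP-D3(BJ)/def2-SVP in the gas phase is 9.8 kcal/mol higher than counted from the separated molecules. The depth of the complex is no sharp number here: in a double-zeta basis close partners borrow each other's basis functions, and that lowers both the complex and the transition state by a few kcal/mol against the separated molecules.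

The next question concerns the level of theory, with the structures held fixed. Level after level on the same structures (the saddle point and the minima on both sides, from B3LYP-D3(BJ)/def2-SVP), the barrier in electronic energy above the separated molecules in the gas phase reads 10.1 kcal/mol at B3LYP-D3(BJ)/def2-SVP, 10.3 kcal/mol at B3LYP-D3(BJ)/6-31G(d), 18.6 kcal/mol at ωB97X-D/6-311+G(d,p), 14.7 kcal/mol at ωB97X-D/def2-SVP and 15.9 kcal/mol at ωB97M-V/def2-TZVP. Each of these values can be set against the level on which the geometries were optimised. From B3LYP-D3(BJ)/def2-SVP to B3LYP-D3(BJ)/6-31G(d)//B3LYP-D3(BJ)/def2-SVP the barrier, counted from the separated molecules, moves by 0.2 kcal/mol: the two values count as about the same; both barriers are in electronic energy in the gas phase. Next, from B3LYP-D3(BJ)/def2-SVP to ωB97X-D/def2-SVP//B3LYP-D3(BJ)/def2-SVP the barrier, counted from the separated molecules, rises by 4.6 kcal/mol; both barriers are in electronic energy in the gas phase. In the remaining comparison, from B3LYP-D3(BJ)/def2-SVP to ωB97X-D/6-311+G(d,p)//B3LYP-D3(BJ)/def2-SVP the barrier, counted from the separated molecules, rises by 8.5 kcal/mol; both barriers are in electronic energy in the gas phase.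

Two solvents and two continuum models remain to be compared. At B3LYP-D3(BJ)/def2-SVP, in electronic energy, a conductor-like polarizable continuum model of toluene in place of the gas phase raises the barrier, counted from the separated molecules, by 1.8 kcal/mol, and at B3LYP-D3(BJ)/def2-SVP, in electronic energy, the SMD (solvation model based on density) continuum model of toluene in place of the gas phase raises the barrier, counted from the separated molecules, by 1.5 kcal/mol. The second solvent takes the same two models: at B3LYP-D3(BJ)/def2-SVP, in electronic energy, a conductor-like polarizable continuum model of acetonitrile in place of the gas phase raises the barrier, counted from the separated molecules, by 3.1 kcal/mol, and at B3LYP-D3(BJ)/def2-SVP, in electronic energy, the SMD (solvation model based on density) continuum model of acetonitrile in place of the gas phase raises the barrier, counted from the separated molecules, by 2.9 kcal/mol.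

Where does the step lead? The path ends at the product drawn above. The calculation gives a -15.7 kcal/mol reaction energy at B3LYP-D3(BJ)/def2-SVP in the gas phase, in electronic energy, between the minima at the two ends of the path. The step has a -23.7 kcal/mol reaction energy at ωB97M-V/def2-TZVP//B3LYP-D3(BJ)/def2-SVP in the gas phase, in electronic energy, between the minima at the two ends of the path.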